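`[Pd+:5]<-1(<-[P:2](CCC[P:4]1(c1ccccc1)c1ccccc1)(c1ccccc1)c1ccccc1)[CH2:1][CH2:6]c1c(Cl)c(cc2C[C@H](C(O)=O)Oc21)C(=O)c1ccccc1`

The organic partner is a dihydrobenzofuran carboxylic acid with chlorine and a benzoyl group on its benzene ring, and it sits on Pd5 through an ethyl chain: C1 carries the metal, C6 carries the arene. Here is the step to read: `[Pd+:5]<-1(<-[P:2](CCC[P:4]1(c1ccccc1)c1ccccc1)(c1ccccc1)c1ccccc1)[CH2:1][CH2:6]c1c(Cl)c(cc2C[C@H](C(O)=O)Oc21)C(=O)c1ccccc1>>[PdH+:5]<-1<-2(<-[CH:6](=[CH2:1]1)c1c(Cl)c(cc3c1O[C@H](C3)C(=O)O)C(=O)c1ccccc1)<-[P:2](CCC[P:4]2(c1ccccc1)c1ccccc1)(c1ccccc1)c1ccccc1`. The change drawn is a beta-hydride elimination at cationic palladium. In the drawing Pd5-H6 forms while C6-H6 breaks; C6 joins Pd5 as part of the bound alkene. The origin of coordinates and energies is OrbMol v2, a neural network potential. Look at the metal next. The ligands of Pd5 at the start include bis(diphenylphosphino)propane. Together with C1, that is all the drawing puts on Pd5, and it leaves some questions open. Does anything else touch the metal at the start, and what is H6 doing there? At the start H6 and C6 are held by Pd5 in an agostic contact that is not drawn. Which atoms face each other across Pd5, and does that arrangement change once the hydrogen has moved? On Pd5, C1 lies opposite P4 at the start and the former H6 opposite P2 at the end; forms with the ligands rearranged were left out.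

Now the shape at each point, beginning with the moving hydrogen. How far has it travelled at the top of the barrier? C6-H6 passes from 1.14 Å in the starting form to 1.70 Å at the top of the barrier. Pd5-H6 goes from 1.59 Å at the top of the barrier to 1.56 Å in the final form. Does the metal pull C6 in as H6 leaves? In the starting form Pd5-C6 is 2.42 Å, at the top of the barrier 2.25 Å. How does the other carbon on Pd5 respond? Pd5-C1 reads 2.14 Å at the top of the barrier, against 2.02 Å in the starting form and 2.31 Å in the final form. Follow the bond between the carbons as it turns into the alkene. C1-C6 goes from 1.51 Å in the starting form to 1.41 Å at the top of the barrier and to 1.36 Å in the final form. What about the phosphorus atoms? Pd5-P2 passes from 2.23 Å in the starting form to 2.33 Å at the top of the barrier and to 2.37 Å in the final form. At the top of the barrier Pd5-P4 comes to 2.32 Å; it is 2.38 Å in the starting form and 2.26 Å in the final form. And where does H6 lie relative to P4? At the top of the barrier the angle P4-Pd5-H6 is 89°, in the final form 73°.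

Energies come last. OrbMol v2 approximates ωB97M-V/def2-TZVPD; a small network taught at this level on similar steps corrected its electronic energies. One thing the drawing gives only as a plus sign on Pd5: what is the total charge, and does any partner ion sit beside it? The system bears one positive charge in all, and no counterion was included. The measure is gas-phase electronic energy, from the first minimum, except where stated. The step takes a climb of 10.5 kcal/mol in electronic energy to the saddle point and an activation barrier of 10.6 kcal/mol in free energy (298 K, one atmosphere, low modes treated after Grimme). The barrier comes from one starting conformer. Counted from the start, the final form is 7.4 kcal/mol higher in electronic energy, and in free energy at 298 K, the end minus the start is 7.8 kcal/mol. Thermal terms come from the uncorrected potential. Keep one thing in mind: zero-point energy is left out of the electronic energies, and a hydrogen moves in this step. For the wider cycle, one last note. Just this step of the cycle was calculated.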